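`C=[C:5](/[C:2](O)=[CH:4]\C)[NH:3]C`

A: The bond to be made is N3-C4, the only new bond of this step. The starting material is `C=[C:5](/[C:2](O)=[CH:4]\C)[NH:3]C`. N3 carries a methyl group and a hydrogen and sits on C5. C5 is joined to C2, which bears the hydroxyl group, and C2 is drawn with a double bond to C4.

B: And where does that leave the carbon skeleton?

A: In the product `C=[C:5]1[C-:2](O)[C@H:4](C)[N@H+:3]1C` the atoms N3, C5, C2 and C4 make up a ring. C2-C4 drops to a single bond. N3 is drawn with a positive formal charge, C2 with a negative one. The methylene group on C5 stays drawn as it was.

B: What about the saddle point itself?

A: There the reacting atoms form a ring of four atoms.

B: Then the open questions are plain. How high is the barrier, and how much does the number move when the level changes? But tell me how you count.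

A: For everything I quote, barriers are counted from the minimum at the reactant end of the path; unless something else is named they are given in electronic energy, in the gas phase, at B3LYP-D3(BJ)/def2-SVP. That level is also the one at which the saddle point and the minima on both sides were optimised; the other two levels are single points on those structures.

B: Start with the geometry's own level, then.

A: The calculation gives a barrier of 71.5 kcal/mol in electronic energy above the minimum at the reactant end of the path at B3LYP-D3(BJ)/def2-SVP in the gas phase. For the charge-separated ring it gives a 62.6 kcal/mol reaction energy in electronic energy between the minima at the two ends of the path at B3LYP-D3(BJ)/def2-SVP in the gas phase.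

B: Now the level whose name differs only by the dispersion correction.

A: For that one the calculation gives a barrier of 71.3 kcal/mol in electronic energy above the minimum at the reactant end of the path at B3LYP/def2-SVP//B3LYP-D3(BJ)/def2-SVP in the gas phase. As for the shift, going from B3LYP-D3(BJ)/def2-SVP to B3LYP/def2-SVP//B3LYP-D3(BJ)/def2-SVP, in electronic energy in the gas phase, moves the barrier, counted from the minimum at the reactant end of the path, by 0.2 kcal/mol, which counts as about the same. The ends of the path are separated by a 62.4 kcal/mol reaction energy in electronic energy between the minima at the two ends of the path at B3LYP/def2-SVP//B3LYP-D3(BJ)/def2-SVP in the gas phase.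

B: And the third level, with another functional and another basis set?

A: The calculation gives a barrier of 71.4 kcal/mol in electronic energy above the minimum at the reactant end of the path at ωB97M-V/def2-TZVP//B3LYP-D3(BJ)/def2-SVP in the gas phase, and for the product a 59.3 kcal/mol reaction energy in electronic energy between the minima at the two ends of the path at ωB97M-V/def2-TZVP//B3LYP-D3(BJ)/def2-SVP in the gas phase.

B: How does that barrier stand against your starting value?

A: On that point, going from B3LYP-D3(BJ)/def2-SVP to ωB97M-V/def2-TZVP//B3LYP-D3(BJ)/def2-SVP, in electronic energy in the gas phase, moves the barrier, counted from the minimum at the reactant end of the path, by 0.1 kcal/mol, which counts as about the same.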